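How high is the barrier for this ring to lose its sulfur, and which of the many numbers counts as the barrier?

Let us start with the drawing: `C[C@H:7]1[CH:2]=[C:8](c2ccccc2)[CH2:4][S:5]1(=O)=O>>C/[CH:7]=[CH:2]\[C:8](c1ccccc1)=[CH2:4].O=[S:5]=O`. The ring of the reactant has five atoms. C7 carries a methyl group and is bonded to S5. C4 is a methylene carbon, also bonded to S5, and S5 carries two oxygens. C8 carries the phenyl group and is double-bonded to C2. Reading across the arrow, C7-S5 breaks and C4-S5 breaks. C7-C2 rises to a double bond, C8-C4 rises to a double bond, and C2-C8 drops to a single bond.

As drawn, from left to right, this step is a cheletropic loss of sulfur dioxide from a 3-sulfolene to a diene.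

Now try to guess the result from the drawing alone, as a forecaster did. The forecaster reasoned that the methyl group on C7 would weaken C7-S5 and lower the barrier a touch. The forecaster reasoned that the phenyl group on C8 would stabilise the product and in part the transition state through conjugation with the new double bond to C4. It expected a barrier eased slightly by these two groups. The forecaster judged that two carbon-sulfur bonds would be traded for one further carbon-carbon pi bond plus conjugation. It expected a negative reaction energy in electronic terms.

One convention comes first: energies are given in electronic energy at ωB97M-V/def2-TZVP//B3LYP-D3(BJ)/def2-SVP in the gas phase, unless something else is named, and a barrier is counted from the reactant at its lowest located minimum. How high is the climb, then? The calculation arrives at a barrier in electronic energy above the reactant at its lowest located minimum at ωB97M-V/def2-TZVP//B3LYP-D3(BJ)/def2-SVP in the gas phase that comes to 38.4 kcal/mol. On the height of this climb, the blind forecast of 32.0 kcal/mol for the barrier in electronic energy above the reactant at its lowest located minimum at ωB97M-V/def2-TZVP//B3LYP-D3(BJ)/def2-SVP in the gas phase came out 6.4 kcal/mol too low.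

That is one saddle point quoted in one way, so let us go through the other kinds of energy in turn. With zero-point energy included, the step has a barrier in electronic energy with zero-point energy above the reactant at its lowest located minimum at ωB97M-V/def2-TZVP//B3LYP-D3(BJ)/def2-SVP in the gas phase that comes to 36.2 kcal/mol. Passing to enthalpy brings a barrier in enthalpy above the reactant at its lowest located minimum at ωB97M-V/def2-TZVP//B3LYP-D3(BJ)/def2-SVP in the gas phase that comes to 36.6 kcal/mol.

The free energy of activation is the difference in free energy between the saddle point and the reactant minimum, the quantity that enters a rate expression.

The harmonic treatment gives a barrier in free energy (harmonic, 1 atm) above the reactant at its lowest located minimum at ωB97M-V/def2-TZVP//B3LYP-D3(BJ)/def2-SVP in the gas phase that comes to 35.6 kcal/mol. Changing both the treatment of the low modes and the standard state gives a barrier in free energy (low modes after Grimme, 1 M) above the reactant at its lowest located minimum at ωB97M-V/def2-TZVP//B3LYP-D3(BJ)/def2-SVP in the gas phase that comes to 35.7 kcal/mol.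

Next, hold the structures still and change the method: keeping the structures of the saddle point and of the minima on both sides as B3LYP-D3(BJ)/def2-SVP gave them, the barrier in electronic energy above the reactant at its lowest located minimum in the gas phase is 23.9 kcal/mol at B3LYP-D3(BJ)/def2-SVP, 27.4 kcal/mol at B3LYP/6-31G(d), 32.4 kcal/mol at M06-2X/6-311+G(d,p), 36.3 kcal/mol at M06-2X/def2-TZVP and 38.4 kcal/mol at ωB97M-V/def2-TZVP.

A continuum solvent comes last: going from the gas phase to the SMD (solvation model based on density) continuum model of acetonitrile at B3LYP-D3(BJ)/def2-SVP, in electronic energy, raises the barrier, counted from the reactant at its lowest located minimum, by 1.4 kcal/mol.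

Finally, where does the step lead? The path has a reaction energy of 16.6 kcal/mol in electronic energy between the minima at the two ends of the path at ωB97M-V/def2-TZVP//B3LYP-D3(BJ)/def2-SVP in the gas phase. The products show a reaction energy of 21.0 kcal/mol in electronic energy between the separate, relaxed molecules of the two sides at ωB97M-V/def2-TZVP//B3LYP-D3(BJ)/def2-SVP in the gas phase. The blind forecast of -8.0 kcal/mol for the reaction energy in electronic energy between the separate, relaxed molecules of the two sides at ωB97M-V/def2-TZVP//B3LYP-D3(BJ)/def2-SVP in the gas phase came out 29.0 kcal/mol too low.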